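`C/[N:8]=[CH:4]\N.N[NH:2][CH:7]=O`

The ring in which the bonds change at the saddle point has four atoms, C4, C7, N2 and N8, and it belongs to the reaction `C/[N:8]=[CH:4]\N.N[NH:2][CH:7]=O>>C[N:8]([C@@H:4](N)[CH:7]=O)[NH:2]N`. The steps of one class all share one pattern of changing bonds between the same elements; in this step a carbon-carbon bond forms, a nitrogen-nitrogen bond forms, a carbon-nitrogen bond breaks and a carbon-nitrogen double bond becomes a single bond; the members are steps that start from two molecules, taken from a public data set and computed anew. Of a structure only the changing bonds, and which of them have an atom in common, decide on membership; 10 non-hydrogen atoms is the largest member's size. One reactant, `C/[N:8]=[CH:4]\N`, is an amidine: C4 bears one hydrogen and an amino group and is doubly bonded to N8, which carries a methyl group. The other reactant, `N[NH:2][CH:7]=O`, is a formyl hydrazide: N2 bears one hydrogen and a terminal amino group and is bonded to C7, the formyl carbon, which carries one hydrogen and a doubly bonded oxygen. The N2-C7 bond breaks and the C4-C7 bond forms, which places the formyl group on C4. The N8-N2 bond forms in the same step, and C4-N8 drops to a single bond. In the product, `C[N:8]([C@@H:4](N)[CH:7]=O)[NH:2]N`, C4 is a stereocentre bearing a hydrogen, the amino group, the formyl group and N8, and N8 is an amine nitrogen bearing the methyl group, C4 and N2. The two barriers are taken from the separated molecules; one level serves throughout, B3LYP-D3(BJ)/def2-SVP in the gas phase, for geometries and harmonic frequencies too; in this class two molecules meet at the saddle point. No vibration is ever at rest; what all of them keep at absolute zero is the zero-point energy, and its change enters the barrier. In electronic energy the barrier is 73.7 kcal/mol, with zero-point energy 74.6 kcal/mol: this step's correction comes to +0.9 kcal/mol. Over 44 counted steps of the class: a median correction of +0.7 kcal/mol, 0.0 kcal/mol to +1.3 kcal/mol for four in five; this step's correction lies inside that range. With 0.7 kcal/mol added, the electronic barrier met the barrier with zero-point energy within 0.7 kcal/mol in at least four of five counted steps; the same serves for a further step of the class. Applied here the rule yields 74.4 kcal/mol, the calculation 74.6 kcal/mol; that leaves 0.2 kcal/mol, which is inside the margin.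

How often such an estimate holds was counted on some computed cases of the class; for further cases it may hold less often.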